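I begin with the ring of reacting atoms, and for that I need the step as drawn: `C1C[CH:5]=[CH:1][CH:2]=[CH:9]C1.CCOC(=O)[C:4]#[CH:6]>>CCOC(=O)[C:4]1=[CH:6][C@@H:5]2CCC[C@H:9]1[CH:2]=[CH:1]2`. At the saddle point, C5, C1, C2, C9, C4 and C6 form a ring of six atoms. I walk round it. Two bonds form: C5-C6 and C9-C4. C1-C2 rises to a double bond. C5-C1 drops to a single bond, and C2-C9 does too. C6-C4 goes from triple to double as drawn. The ester group stands on C4, and C6 carries a hydrogen.

As drawn, from left to right, this step is a Diels-Alder reaction with an alkyne as the dienophile. Turning an acyl group about its bond to the alkyne carbon can give more than one saddle point, and only one of them is given here, so its barrier is not shown to be the lowest; in a check of twelve reactions of ester and ketone alkynes (b3lyp-d3bj with def2-svp, three starts each, one group turned) two or three were found, the next about as high as the lowest on ten.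

The saddle point and the minima on both sides were optimised at B3LYP-D3(BJ)/def2-SVP. Every other level here is a single point on those structures. So I have questions. How high is the barrier at the geometry's own level? What does each other level give for the same saddle point? And what does the reaction energy come to?

I fix the convention now: the level is B3LYP-D3(BJ)/def2-SVP in the gas phase, the energies are given in electronic energy and a barrier is counted from the separated molecules, unless something else is named. My starting number is a barrier of 13.0 kcal/mol above the separated molecules, in electronic energy at B3LYP-D3(BJ)/def2-SVP in the gas phase. I change the basis set and get a barrier of 16.5 kcal/mol above the separated molecules, in electronic energy at B3LYP-D3(BJ)/def2-TZVP//B3LYP-D3(BJ)/def2-SVP in the gas phase. Another basis set brings a barrier of 11.8 kcal/mol above the separated molecules, in electronic energy at B3LYP-D3(BJ)/6-31G(d)//B3LYP-D3(BJ)/def2-SVP in the gas phase. Next comes a barrier of 22.5 kcal/mol above the separated molecules, in electronic energy at B3LYP/6-31G(d)//B3LYP-D3(BJ)/def2-SVP in the gas phase. I move to another functional and note a barrier of 18.3 kcal/mol above the separated molecules, in electronic energy at M06-2X/6-311+G(d,p)//B3LYP-D3(BJ)/def2-SVP in the gas phase. The last single point yields a barrier of 20.2 kcal/mol above the separated molecules, in electronic energy at ωB97X-D/6-311+G(d,p)//B3LYP-D3(BJ)/def2-SVP in the gas phase.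

Now the product side, in the same order. I begin with a reaction energy that comes to -62.8 kcal/mol between the separate, relaxed molecules of the two sides, in electronic energy at B3LYP-D3(BJ)/def2-SVP in the gas phase. Then I write down a reaction energy that comes to -54.8 kcal/mol between the separate, relaxed molecules of the two sides, in electronic energy at B3LYP-D3(BJ)/def2-TZVP//B3LYP-D3(BJ)/def2-SVP in the gas phase. The calculation continues with a reaction energy that comes to -63.4 kcal/mol between the separate, relaxed molecules of the two sides, in electronic energy at B3LYP-D3(BJ)/6-31G(d)//B3LYP-D3(BJ)/def2-SVP in the gas phase. After that I have a reaction energy that comes to -53.6 kcal/mol between the separate, relaxed molecules of the two sides, in electronic energy at B3LYP/6-31G(d)//B3LYP-D3(BJ)/def2-SVP in the gas phase. Next stands a reaction energy that comes to -61.1 kcal/mol between the separate, relaxed molecules of the two sides, in electronic energy at M06-2X/6-311+G(d,p)//B3LYP-D3(BJ)/def2-SVP in the gas phase. I close this list with a reaction energy that comes to -62.3 kcal/mol between the separate, relaxed molecules of the two sides, in electronic energy at ωB97X-D/6-311+G(d,p)//B3LYP-D3(BJ)/def2-SVP in the gas phase.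

Back to the barrier. How far does each number lie from the geometry's own level? I take the levels once more, one at a time. From B3LYP-D3(BJ)/def2-SVP to B3LYP-D3(BJ)/def2-TZVP//B3LYP-D3(BJ)/def2-SVP the barrier, counted from the separated molecules, rises by 3.5 kcal/mol; both barriers are in electronic energy in the gas phase. I go on to the next basis set. From B3LYP-D3(BJ)/def2-SVP to B3LYP-D3(BJ)/6-31G(d)//B3LYP-D3(BJ)/def2-SVP the barrier, counted from the separated molecules, falls by 1.2 kcal/mol; both barriers are in electronic energy in the gas phase. One more step along my list. From B3LYP-D3(BJ)/def2-SVP to B3LYP/6-31G(d)//B3LYP-D3(BJ)/def2-SVP the barrier, counted from the separated molecules, rises by 9.5 kcal/mol; both barriers are in electronic energy in the gas phase. Now the two remaining functionals. From B3LYP-D3(BJ)/def2-SVP to M06-2X/6-311+G(d,p)//B3LYP-D3(BJ)/def2-SVP the barrier, counted from the separated molecules, rises by 5.3 kcal/mol; both barriers are in electronic energy in the gas phase. That leaves one. From B3LYP-D3(BJ)/def2-SVP to ωB97X-D/6-311+G(d,p)//B3LYP-D3(BJ)/def2-SVP the barrier, counted from the separated molecules, rises by 7.2 kcal/mol; both barriers are in electronic energy in the gas phase.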